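A forecaster was given the two drawn structures, the list of bonds that change, the level of theory and the medium, and no number from the calculation itself. The reactant is `O[C:2]#[C:3][CH:6](O)[OH:7]`, in which C6 carries two hydroxyl groups and a hydrogen and is joined to C3, one end of a carbon-carbon triple bond; the other end, C2, carries a hydroxyl group of its own. The product is `[H]/[O+]=[C-]\C(O)=C\O`. With labels the step reads `O[C:2]#[C:3][CH:6](O)[OH:7]>>[H]/[O+]=[C-:2]\[C:3]([OH:7])=[CH:6]\O`. The hydroxyl oxygen O7 leaves C6 and arrives at the neighbouring carbon: C6-O7 breaks and O7-C3 forms. In the drawing of the product C6-C3 rises to a double bond, C2-C3 drops from a triple to a single bond, the bond from C2 to its oxygen rises to a double bond, and C2 is left with a formal negative charge beside a positively charged oxygen.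

From these drawings the forecaster pictured a bridged transition state. It thought that O7 would be partly bonded to both C3 and C6, so that the three atoms would make up a small ring. The forecaster reasoned that moving a heteroatom across a carbon-carbon bond should be costly, because the triple bond would be given up and a divalent carbon would be created at C2. It expected the hydroxyl group on C2 to ease that cost somewhat, and it expected the hydroxyl group left on C6 to help the emerging enol unit. The forecaster judged O7 to be a poor bridging partner, since its lone pairs were mistakenly thought to be partly tied up by its own hydrogen; in fact the O-H bond uses a separate electron pair and leaves both lone pairs free. The barrier was accordingly expected in the upper range for unimolecular rearrangements. Both partial bonds were expected to be long. The forecaster argued that the breaking bond should be the longer of the two, since the oxygen would be reluctant to let go until the new bond was substantially made. On the position of the saddle point, its committed guess was that the transition state would be central.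

The geometry comes before the energies. The optimised saddle point has O7-C3 measuring 1.65 Å at the transition state, against O7-C3 measuring 1.37 Å at the product end of the path. For this forming bond, the blind forecast of 1.78 Å for O7-C3 at the transition state came out 0.13 Å too long, which counts as a hit. The bond that is given up starts with C6-O7 measuring 1.41 Å at the reactant end of the path, and the saddle point shows C6-O7 measuring 1.99 Å at the transition state. The forecast of 1.88 Å for C6-O7 came out 0.11 Å too short, which counts as a hit.

How high does this arrangement lie? A convention is needed here: unless something else is named, an energy here is an electronic energy at ωB97M-V/def2-TZVP on geometries from B3LYP-D3(BJ)/def2-SVP in the gas phase, and a barrier is counted from the minimum at the reactant end of the path. Two further levels, applied to the same geometries, frame the answer. One of them yields a barrier in electronic energy above the minimum at the reactant end of the path at B3LYP-D3(BJ)/def2-SVP in the gas phase that comes to 72.1 kcal/mol. Another yields a barrier in electronic energy above the minimum at the reactant end of the path at M06-2X/def2-TZVP//B3LYP-D3(BJ)/def2-SVP in the gas phase that comes to 81.7 kcal/mol. The calculation finds a barrier in electronic energy above the minimum at the reactant end of the path at ωB97M-V/def2-TZVP//B3LYP-D3(BJ)/def2-SVP in the gas phase that comes to 75.0 kcal/mol. As to the height, the blind forecast of 48.0 kcal/mol for the barrier in electronic energy above the minimum at the reactant end of the path at ωB97M-V/def2-TZVP//B3LYP-D3(BJ)/def2-SVP in the gas phase came out 27.0 kcal/mol too low. The step as a whole has a 9.5 kcal/mol reaction energy in electronic energy between the minima at the two ends of the path at ωB97M-V/def2-TZVP//B3LYP-D3(BJ)/def2-SVP in the gas phase.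

What remains is the place of the saddle point along the path, and that is a question of bond orders; by bond order is meant the Wiberg bond order in the IAO basis, by charge the IAO charge, at B3LYP-D3(BJ)/def2-SVP. In the computed path, the path has a single stage. For the two bonds of the shift, O7-C3 stands at 55% of its change in bond order at the transition state, and C6-O7 stands at 69% of its change in bond order. On average the two forming and breaking bonds stand at 62% of their change in bond order. On where that places the structure, the blind forecast that the transition state would be central does not hold: the saddle point is late.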